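At the reactant end of the path two separate molecules lie side by side. One is the nitrile oxide `N#Cc1cccc([C:2]#[N+:9][O-:6])c1`, in which C2 carries the cyano-substituted benzene ring and is drawn with a triple bond to N9; N9 bears the formal positive charge and O6 the formal negative one. The other is the unsaturated aldehyde `CC/[CH:8]=[CH:7]/C=O`, whose double bond C7-C8 has the formyl group on C7 and the ethyl group on C8. The product `CC[C@H:8]1[O:6][N:9]=[C:2](c2cccc(C#N)c2)[C@@H:7]1C=O` contains a ring of five atoms, C2, N9, O6, C8 and C7.

Reading reactants against product shows what has to happen. C2-C7 forms and O6-C8 forms. C2-N9 drops to a double bond, and C7-C8 drops to a single bond. The reacting atoms close a ring of five atoms at the transition state, with the aldehyde partner in its s-trans shape.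

The drawn structures leave several questions open. Does the path pass through an intermediate? Where along the bond changes does the transition state lie, and how high is it? How far apart do the two pairs of atoms stand at either end of the stretch in which the bonds change?

Two conventions are needed for what comes next. For the energies, unless something else is named, an energy here is an electronic energy at B3LYP-D3(BJ)/def2-SVP in the gas phase, and a barrier is counted from the complex of the two partners. For the bonding, the bond orders are of Wiberg's kind, in the IAO basis and the charges are IAO charges.

On the question of an intermediate, the path runs in one stage.

The place to look near the start of the stretch is the pair of gaps across which the new bonds have to close, one at carbon and one at oxygen. In the computed path, 2% into the stretch of the path in which the bonds change, the electronic energy at B3LYP-D3(BJ)/def2-SVP in the gas phase stands at 8.5 kcal/mol above the complex of the two partners; C2-C7 is 2.64 Å long (bond order 0.04), O6-C8 is 2.55 Å long (0.06).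

The next thing to look for is the top of the profile. According to the calculation, the transition state comes at 39% of the stretch of the path in which the bonds change, and judged by how far the bond changes have come, the transition state is early. The climb to it is a barrier in electronic energy above the complex of the two partners at B3LYP-D3(BJ)/def2-SVP in the gas phase that comes to 15.3 kcal/mol. A single-point energy on the same geometries yields a barrier in electronic energy above the complex of the two partners at ωB97M-V/def2-TZVP//B3LYP-D3(BJ)/def2-SVP in the gas phase that comes to 17.3 kcal/mol.

How do the two new bonds proceed beyond the top? For the carbon-carbon contact, C2-C7 reaches half of its change at 54% of the stretch of the path in which the bonds change. For the oxygen-carbon contact, O6-C8 reaches half of its change at 56% of that stretch.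

What remains is the product side of the stretch, where the same two distances and their bond orders are again the quantities to inspect, alongside the position of the energy relative to the starting complex. On this side of the profile, 76% into the stretch of the path in which the bonds change, the electronic energy at B3LYP-D3(BJ)/def2-SVP in the gas phase stands at 2.3 kcal/mol below the complex of the two partners; C2-C7 is 1.82 Å long (bond order 0.77), O6-C8 is 1.84 Å long (0.66).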